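`CC(C)[N:2]=[N+:1]=[N-:3].C[C:8]1=[CH:6]C1>>CC(C)[N:2]1[N:1]=[N:3][C@@:8]2(C)C[C@@H:6]12`

`Clc1ccccc1[N:2]=[N+:1]=[N-:3].C[C:8]1=[CH:6]C1>>C[C@@:8]12C[C@@H:6]1[N:2](c1ccccc1Cl)[N:1]=[N:3]2`

The two reactions drawn here belong to one class: read from left to right, each is a 1,3-dipolar cycloaddition of an azide to an alkene.

One change separates the two drawings: the group on N2 is an isopropyl group in the isopropyl member and a 2-chlorophenyl group in the 2-chlorophenyl member. Everything else is shared. The alkene in both is a cyclopropene, a three-membered carbon ring with its double bond between C6 and C8. C8 carries a methyl group, C6 carries a hydrogen, and an unlabelled methylene carbon completes the ring. The azide is a chain of three nitrogens in the order N2, N1, N3, drawn with the formal plus charge on N1 and the formal minus charge on N3. Note for both members: N2-C6 forms and N3-C8 forms, and no bond is lost outright. C6-C8 drops to a single bond, and N2-N1 drops to a single bond. The varied group therefore stands directly on a reacting atom. In the 2-chlorophenyl member, the chlorine is on the ring carbon next to the one bonded to N2. Each product is a bicycle: a five-membered ring of N2, N1, N3, C8 and C6, sharing its C6-C8 edge with the three-membered ring. A double bond is drawn between N1 and N3, and the methyl group stays on C8.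

No structure is optimised anew for either level: the geometries are those of B3LYP-D3(BJ)/def2-SVP; the two barriers have one kind of zero: the separated molecules; two barriers that lie 1.0 kcal/mol or less apart count as too close to call; electronic energy and the gas phase hold for every barrier here.

The isopropyl member's barrier stands at 17.8 kcal/mol and the 2-chlorophenyl member's at 16.8 kcal/mol at M06-2X/def2-TZVP, a gap of 1.0 kcal/mol: too close to call.

The barriers at ωB97M-V/def2-TZVP are 15.5 kcal/mol for the isopropyl member and 14.0 kcal/mol for the 2-chlorophenyl member, a gap of 1.5 kcal/mol with the 2-chlorophenyl member as the lower.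

The change from M06-2X/def2-TZVP to ωB97M-V/def2-TZVP moves the isopropyl member's barrier by -2.3 kcal/mol and the 2-chlorophenyl member's by -2.8 kcal/mol; the gap, the 2-chlorophenyl member's barrier less the isopropyl member's, goes from -1.0 kcal/mol to -1.5 kcal/mol: a move of 0.5 kcal/mol.

Taking the counted pairs of the class together, 490 pairs of 505 reactions, the sizes of the moves have these medians: 2.3 kcal/mol for a barrier, 0.2 kcal/mol for a gap; for eight of ten gaps the move is 0.4 kcal/mol or less; 271 of the pairs have a gap that is called at M06-2X/def2-TZVP: at ωB97M-V/def2-TZVP the order is kept in 256 of these, turned round in none and too close to call in 15; the count holds this pair too.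

Where a further pair of the class comes in, carry the gap over from M06-2X/def2-TZVP to ωB97M-V/def2-TZVP unchanged and allow 0.4 kcal/mol, which covers eight cases of ten; against a gap's 0.2 kcal/mol, a barrier's own median move is 2.3 kcal/mol: twice as much or more; these numbers leave aside how near either level comes to the truth.

This pair's own move of the gap, 0.5 kcal/mol, lies beyond the 0.4 kcal/mol of eight in ten; too close to call at M06-2X/def2-TZVP, the pair's order is called at ωB97M-V/def2-TZVP: the 2-chlorophenyl member has the lower barrier.

How often such an estimate holds was counted on some computed cases of the class; for further cases it may hold less often.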